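Take the bonds of this step, `C/[CH:5]=[CH:3]/Cl.O=[N+]([O-])c1cccc([C:2](=[O:10])[O:1][OH:9])c1>>C[C@@H:5]1[C@@H:3](Cl)[O:9]1.O=[N+]([O-])c1cccc([C:2]([OH:10])=[O:1])c1`: C5-O9, C3-O9 and H9-O10 have to form, and O9-H9 and O9-O1 have to break. Now read the drawing with me. In the peracid, O9 is the terminal oxygen of the peroxy chain: it carries H9 and is joined to O1, and O1 is joined to C2. C2 also holds O10 by a double bond, and C2 stands on a benzene ring that carries a nitro group. In the alkene, C3 bears the chlorine, C5 bears the methyl group, and a double bond joins the two. So you can see from the drawing alone that O9 has to part from O1 and end up on both carbons, while H9 moves from O9 to O10. C5-C3 drops to a single bond, C2-O10 drops to a single bond, and O1-C2 rises to a double bond. On the right you get `C[C@H]1O[C@@H]1Cl`, which holds a three-membered ring, and `O=C(O)c1cccc([N+](=O)[O-])c1`, which carries a carboxylic acid group.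

The step drawn here, read from left to right, is an epoxidation of an alkene by a peracid (the Prilezhaev reaction).

What stays open is where on the path the transition state lies, and whether these bonds change together or one after the other. Let us fix the terms for the walk. The setting, unless another is named: electronic energy, B3LYP-D3(BJ)/def2-SVP, the gas phase; a barrier is measured from the complex of the two partners. The bond orders are of Wiberg's kind, in the IAO basis.

Put your eye on O9, on its neighbours O1 and H9, and on C5 and C3, the two carbons it has to reach. 1% into the stretch of the path in which the bonds change, the electronic energy at B3LYP-D3(BJ)/def2-SVP in the gas phase stands at 7.4 kcal/mol above the complex of the two partners; C5-O9 is 2.37 Å long (bond order 0.05), C3-O9 is 2.52 Å long (0.05), H9-O10 is 1.74 Å long (0.10), O9-H9 is 0.99 Å long (0.75), O9-O1 is 1.48 Å long (0.91).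

Where, then, does the transition state lie? 38% of the stretch of the path in which the bonds change lies before the transition state. How high is it? The calculation gives a 17.1 kcal/mol barrier above the complex of the two partners, in electronic energy at B3LYP-D3(BJ)/def2-SVP in the gas phase. Beside it stands a 26.8 kcal/mol barrier above the complex of the two partners, in electronic energy at ωB97M-V/def2-TZVP//B3LYP-D3(BJ)/def2-SVP in the gas phase. And how far have the bonds come by then? The several forming and breaking bonds have made 27% of their change in bond order at the transition state, on average: by that measure (under 40% early, over 60% late) it is early; where it lies on the way, in per cent of the stretch, is another measure. Now compare C5-O9 with H9-O10 at that point: how do they stand? C5-O9 is further along than H9-O10 at the transition state.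

Do the bonds change together or one after the other? Along the path O9-O1 changes before O9-H9, and along the path C3-O9 lags behind C5-O9. For the pair around H9, along the path H9-O10 and O9-H9 change together. Take the two bonds that break: O9-O1 reaches half of its change at 40% of the stretch of the path in which the bonds change, and O9-H9 reaches half of its change at 84% of that stretch. Of the two bonds to the carbons, C5-O9 reaches half of its change at 46% of that stretch, and C3-O9 reaches half of its change at 66% of that stretch. In the calculation, the path runs in one stage.

Now look at O9-O1 again, and at O9-H9 and H9-O10. 49% into the stretch of the path in which the bonds change, the electronic energy at B3LYP-D3(BJ)/def2-SVP in the gas phase stands at 15.8 kcal/mol above the complex of the two partners; C5-O9 is 1.86 Å long (bond order 0.48), C3-O9 is 2.09 Å long (0.34), H9-O10 is 1.62 Å long (0.17), O9-H9 is 1.03 Å long (0.69), O9-O1 is 1.94 Å long (0.37). From the point at 49% of that stretch the energy has 76.2 kcal/mol yet to fall to the minimum at the product end of the path. For the whole step there is a reaction energy between the minima at the two ends of the path, in electronic energy at B3LYP-D3(BJ)/def2-SVP in the gas phase that comes to -60.4 kcal/mol.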